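Let's begin at the reactant end of the path, with every bond as drawn. Here is the step: `O=C1CC[N+:2](=[CH2:4])[N-:7]1.CO[CH:6]=[CH2:5]>>CO[C@@H:6]1[CH2:4][N:2]2CCC(=O)[N:7]2[CH2:5]1`. The step drawn here, read from left to right, is a 1,3-dipolar cycloaddition of an azomethine imine to an alkene.

Take the left-hand partner, `[CH2:4]=[N+:2]1CCC(=O)[N-:7]1`, with me. You see a five-membered ring in which N2 and N7 are bonded to each other. N2 carries the formal plus charge and holds a methylene group, C4, on a double bond. N7 carries the formal minus charge and is bonded to the carbonyl carbon of the ring. The other partner, `[CH2:5]=[CH:6]OC`, is an alkene with two distinct ends: C6 bears the methoxy group, and C5 is a methylene end.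

Now count what has to change. Two bonds form, C4-C6 and N7-C5. In the product, `CO[C@@H:6]1[CH2:4][N:2]2CCC(=O)[N:7]2[CH2:5]1`, these new bonds close a second five-membered ring, made of C4, C6, C5, N7 and N2, and this ring shares N2 and N7 with the original one. C4-N2 drops to a single bond, and C6-C5 drops to a single bond. C6 keeps its methoxy group, and you will find no formal charge left on N2 or N7 in the product.

Two conventions come in here. For the energies, the level is B3LYP-D3(BJ)/def2-SVP in the gas phase, the energies are given in electronic energy and a barrier is counted from the complex of the two partners, unless something else is named. For the bonds, by bond order is meant the Wiberg bond order in the IAO basis, by charge the IAO charge.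

Now follow the path through the stretch in which the bonds change, and keep your eye on the pairs C4-C6 and N7-C5. How far apart are those pairs at the start of the stretch? The point at 1% of the stretch of the path in which the bonds change has an electronic energy at B3LYP-D3(BJ)/def2-SVP in the gas phase of 8.7 kcal/mol above the complex of the two partners, with 2.68 Å for C4-C6 (bond order 0.06), 2.62 Å for N7-C5 (0.05).

How high is the barrier? The calculation gives a 21.5 kcal/mol barrier above the complex of the two partners, in electronic energy at B3LYP-D3(BJ)/def2-SVP in the gas phase. Right beside it stands a 24.0 kcal/mol barrier above the complex of the two partners, in electronic energy at ωB97M-V/def2-TZVP//B3LYP-D3(BJ)/def2-SVP in the gas phase.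

Where does the transition state lie? Early or late is judged here by the bond orders: on average the two forming bonds have come 41% of their way at the transition state (early under 40%, late over 60%), which makes it central; the place on the way, in per cent of the stretch, is a second measure. On that second measure, 47% of the stretch of the path in which the bonds change lies before the transition state. The transition state here has the exo shape. The path runs in one stage.

What do C4-C6 and N7-C5 show on the far side of the transition state? The point at 51% of the stretch of the path in which the bonds change has an electronic energy at B3LYP-D3(BJ)/def2-SVP in the gas phase of 21.2 kcal/mol above the complex of the two partners, with 2.05 Å for C4-C6 (bond order 0.51), 2.15 Å for N7-C5 (0.40). The point at 51% of that stretch is not the path's end: its energy stands 49.0 kcal/mol above the minimum at the product end of the path. The step as drawn comes out with a reaction energy of -27.8 kcal/mol between the minima at the two ends of the path, in electronic energy at B3LYP-D3(BJ)/def2-SVP in the gas phase.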